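What sits on the reacting atoms can be read straight off the drawing: `C/[N+:2]([O-:5])=[CH:9]/c1ccccc1F.C1[CH:1]=[CH:8]1>>C[N:2]1[O:5][C@H:8]2C[C@H:1]2[C@H:9]1c1ccccc1F`. As drawn, from left to right, this step is a 1,3-dipolar cycloaddition of a nitrone to an alkene.

Start with the nitrone. N2 carries a methyl group and the formal plus charge, and it is joined to O5, which carries the formal minus charge. A double bond links N2 to C9. C9 bears one hydrogen and an aryl group: a phenyl ring with fluorine on the ring carbon next to the point of attachment, so the fluorine stands ortho to C9.

Now the alkene, which is cyclopropene: a three-membered ring of C1, C8 and one unlabelled methylene carbon. C1 and C8 share the double bond, each bears one hydrogen, and each is bonded to that methylene carbon. Nothing else is attached to this ring. As drawn, the two alkene carbons are equivalent; the labels separate them by what each one meets: C1 meets C9, and C8 meets O5.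

Two bonds form. C9-C1 joins the aryl-bearing carbon of the nitrone to one alkene carbon, and O5-C8 joins the nitrone oxygen to the other. C9-N2 drops to a single bond, and C1-C8 drops to a single bond.

New in the product is a five-membered ring of N2, O5, C8, C1 and C9, fused to the three-membered ring through C1-C8. N2 and O5 carry no formal charge now, and C9 bears its hydrogen and aryl group beside N2 and C1.

Electronic energies in the gas phase, barriers from the separated molecules; both levels on geometries from B3LYP-D3(BJ)/def2-SVP. At B3LYP/def2-SVP this step's barrier is 12.8 kcal/mol, at B3LYP-D3(BJ)/def2-SVP 4.0 kcal/mol: a move by -8.8 kcal/mol. Its class, 299 steps computed alike, has a median of -8.6 kcal/mol for that change, with eight of ten from -10.1 kcal/mol to -7.3 kcal/mol: this step lies inside that span. In eight of ten or more of these steps the class's median, added to the barrier at B3LYP/def2-SVP, gave the barrier at B3LYP-D3(BJ)/def2-SVP to within 1.5 kcal/mol: on a next step of the class computed alike allow for that much. This step's own sum, 4.2 kcal/mol, misses its barrier at B3LYP-D3(BJ)/def2-SVP by 0.2 kcal/mol: within the allowance.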